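Question: Follow the step `CC(C)([N+](=O)[O-])[C:6]#[CH:8].C[S:2][OH:9]>>CC(C)([N+](=O)[O-])/[CH:6]=[CH:8]/[S@@:2](C)=[O:9]` along its path and state which bonds change, where the transition state lies and how high the barrier is.

Answer: Two bonds have to be made and one has to be broken: C6-H9 forms, C8-S2 forms and O9-H9 breaks. The alkyne has C6 and C8 joined by a triple bond; C8 is the terminal carbon and carries one hydrogen, while C6 is bonded to a carbon that bears two methyl groups and a nitro group. The sulfenic acid has a methyl group on S2, S2 bonded to O9, and O9 bonded to H9. H9 moves from O9 to C6, and S2 becomes bonded to C8. In the drawn product C6 and C8 are joined by a double bond, with the former H9 on C6 and S2 on C8, and S2 and the nitro-bearing carbon stand on opposite sides of that double bond. S2 there carries the methyl group and O9, and the sulfur-oxygen link, drawn single on the left, is drawn double on the right. As drawn, from left to right, this step is a syn addition of a sulfenic acid to an alkyne over five centres, giving the vinyl sulfoxide.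

Two conventions hold for everything below. Energies are given in electronic energy at B3LYP-D3(BJ)/def2-SVP in the gas phase, unless something else is named, and a barrier is counted from the complex of the two partners. By bond order is meant the Wiberg bond order in the IAO basis, by charge the IAO charge.

The pairs to look at along the path are C6-H9, C8-S2 and O9-H9. In the calculation, 3% into the stretch of the path in which the bonds change, the electronic energy at B3LYP-D3(BJ)/def2-SVP in the gas phase stands at 7.7 kcal/mol above the complex of the two partners; C6-H9 is 1.99 Å long (bond order 0.06), C8-S2 is 2.86 Å long (0.08), O9-H9 is 0.99 Å long (0.80).

Do the bonds change together or one after the other? Along the path O9-H9 and C6-H9 change together. The path runs in one stage. Bond by bond, C6-H9 reaches half of its change at 59% of the stretch of the path in which the bonds change, O9-H9 reaches half of its change at 59% of that stretch, and C8-S2 reaches half of its change at 55% of that stretch.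

Where does the transition state lie? The transition state comes at 54% of that stretch. How far have the three bonds come there? The three forming and breaking bonds have made 35% of their change in bond order at the transition state, on average: by that measure (under 40% early, over 60% late) it is early; where it lies on the way, in per cent of the stretch, is another measure. Which of C6-H9, C8-S2 and O9-H9 has come furthest at the transition state? At the transition state, C6-H9 is less advanced than C8-S2, and at the transition state, C8-S2 is further along than O9-H9. O9-H9 and C6-H9 are about equally far along at the transition state.

How high is the transition state? The calculation arrives at a 14.6 kcal/mol barrier in electronic energy above the complex of the two partners at B3LYP-D3(BJ)/def2-SVP in the gas phase. Beside it stands a 16.5 kcal/mol barrier in electronic energy above the complex of the two partners at ωB97M-V/def2-TZVP//B3LYP-D3(BJ)/def2-SVP in the gas phase.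

Now look at H9 with its two partners C6 and O9, and at S2 with C8. On the computed path, 54% into the stretch of the path in which the bonds change, the electronic energy at B3LYP-D3(BJ)/def2-SVP in the gas phase stands at 14.6 kcal/mol above the complex of the two partners; C6-H9 is 1.56 Å long (bond order 0.27), C8-S2 is 2.32 Å long (0.42), O9-H9 is 1.09 Å long (0.60). At 54% of that stretch the path is not yet at its end: the energy there lies 33.9 kcal/mol above the minimum at the product end of the path. The step as a whole has a -19.3 kcal/mol reaction energy in electronic energy between the minima at the two ends of the path at B3LYP-D3(BJ)/def2-SVP in the gas phase. A basis as small as def2-SVP describes oxidised sulfur poorly. With the geometries unchanged, a better level, ωB97M-V/def2-TZVP, gives this step a reaction energy of -27.9 kcal/mol.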